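What actually happens in this step, `C[C:1]([CH-:4][N+:9](C1OCCO1)=[CH2:5])=[C:10](C)[CH3:2]>>C/[C:1](=[CH:4]/[N:9](C1OCCO1)[CH3:5])[C:10](C)=[CH2:2]`?

Let us start with the drawing. N9 carries the formal positive charge and three groups: C4, the methylene carbon C5 through a double bond, and a five-membered ring with two oxygen atoms, attached through the ring carbon that lies between those oxygens. C4 carries the formal negative charge and is joined to C1. C1 bears a methyl group and is double-bonded to C10. C10 bears two methyl groups, and one of them is C2, the carbon that holds H2.

Now compare the two sides. H2-C2 breaks and H2-C5 forms. Around them the drawing rearranges: C2-C10 rises to a double bond, C1-C4 rises to a double bond, C10-C1 drops to a single bond, and N9-C5 drops to a single bond. The product as drawn carries no formal charge. The step drawn here, read from left to right, is a [1,6] shift of hydrogen from a methyl group, cis to the dipole on the far carbon of the vinyl group, to the methylene end of a vinyl azomethine ylide, giving an N-methyl-1-aminodiene.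

Several things stay open. How long are the two bonds to H2 at the transition state? Where between reactant and product does that structure lie? Does the path stop anywhere on the way? How high is the climb, and where does the step finish?

Take the lengths. The optimised transition state, with a single imaginary frequency of 723i cm-1, has H2-C5 at 1.56 Å and H2-C2 at 1.25 Å at the transition state. For scale, the path has H2-C2 at 1.12 Å at the reactant end of the path and H2-C5 at 1.10 Å at the product end of the path.

Lengths of two different bonds are hard to set side by side, so we turn to a second measure. By bond order is meant the Wiberg bond order in the IAO basis, by charge the IAO charge, at B3LYP-D3(BJ)/def2-SVP. The saddle point has an H2-C5 bond order of 0.32 at the transition state and an H2-C2 bond order of 0.62. H2-C5 has covered 30% of the way to its product bond order, and H2-C2 has covered 31% of the way to its product bond order. At the transition state, H2-C2 and H2-C5 are about equally far along.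

What of the bonds in the chain between those two carbons? The saddle point has a C2-C10 bond order of 1.24 at the transition state and a C1-C4 bond order of 1.37. It also has a C10-C1 bond order of 1.44 and an N9-C5 bond order of 1.23.

Does H2 take charge with it on the way across? The calculation has H2 with a charge of 0.13 e at the reactant end of the path and H2 with a charge of 0.14 e at the transition state.

Where does all this place the saddle point? On average the two forming and breaking bonds stand at 30% of their change in bond order, and the transition state is early. The path runs in one stage.

Now the height of the climb. The level is ωB97M-V/def2-TZVP//B3LYP-D3(BJ)/def2-SVP in the gas phase, the energies are given in electronic energy and a barrier is counted from the reactant at its lowest located minimum, unless something else is named. The calculation gives a 5.8 kcal/mol barrier at ωB97M-V/def2-TZVP//B3LYP-D3(BJ)/def2-SVP in the gas phase, in electronic energy, above the reactant at its lowest located minimum.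

Does a surrounding medium change the height? Going from the gas phase to the SMD (solvation model based on density) continuum model of acetonitrile at B3LYP-D3(BJ)/def2-SVP, in electronic energy, moves the barrier, counted from the reactant at its lowest located minimum, by 0.1 kcal/mol: the two values count as about the same.

Where does the step finish? It closes with a -31.2 kcal/mol reaction energy at ωB97M-V/def2-TZVP//B3LYP-D3(BJ)/def2-SVP in the gas phase, in electronic energy, between the reactant and the product, each at its lowest located minimum.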